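`C[Si](C)(C)[N:6]=[N+:8]=[N-:2].CC(=O)O[CH:7]=[CH2:5]>>CC(=O)O[C@@H:7]1[N:6]([Si](C)(C)C)[N:8]=[N:2][CH2:5]1`

`FC(F)(F)c1ccc([N:6]=[N+:8]=[N-:2])cc1.CC(=O)O[CH:7]=[CH2:5]>>CC(=O)O[C@H:7]1[N:6](c2ccc(C(F)(F)F)cc2)[N:8]=[N:2][CH2:5]1`

Read from left to right, both reactions drawn here are of one class: each is a 1,3-dipolar cycloaddition of an azide to an alkene.

Single change between the two structures: the group on N6. In the trimethylsilyl member, N6 is bonded to the silicon of a trimethylsilyl group, with three methyl groups on that silicon. In the 4-(trifluoromethyl)phenyl member, N6 is bonded to a carbon of a benzene ring, and the trifluoromethyl group stands para to that ring carbon. The rest of the drawing is shared. Each azide is a chain of three nitrogens, N6, N8 and N2, with the formal plus charge on N8 and the formal minus charge on N2. The alkene partner in both is vinyl acetate: C7 carries the acetate oxygen and one hydrogen, C5 is the methylene end, and C7-C5 is the double bond.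

Two bonds form: N6-C7 and N2-C5. No bond breaks as drawn. C7-C5 drops to a single bond, and N6-N8 drops to a single bond. The changed group therefore stands directly on N6, an atom that takes on a new bond. The trifluoromethyl group itself is on the ring, off the reacting atoms.

Each product is a triazoline, a ring of five atoms: N6, N8, N2, C5 and C7. N6 keeps its group and is bonded to C7, which holds the acetate oxygen. C5 is a ring methylene bonded to N2, and a double bond joins N2 and N8.

The energies at both levels rest on the geometries optimised at B3LYP-D3(BJ)/def2-SVP; at 1.0 kcal/mol or less a gap counts as too close to call; electronic energy and the gas phase apply to every barrier here; the two barriers have the same kind of zero: the separated molecules.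

At B3LYP-D3(BJ)/def2-SVP the calculation gives 13.9 kcal/mol for the trimethylsilyl member and 9.9 kcal/mol for the 4-(trifluoromethyl)phenyl member: the two lie 4.0 kcal/mol apart, and the 4-(trifluoromethyl)phenyl member has the lower barrier.

At B3LYP-D3(BJ)/def2-TZVP one finds a barrier of 19.2 kcal/mol for the trimethylsilyl member and of 14.4 kcal/mol for the 4-(trifluoromethyl)phenyl member: the two lie 4.8 kcal/mol apart, and the 4-(trifluoromethyl)phenyl member has the lower barrier.

The barriers move by +5.3 kcal/mol for the trimethylsilyl member and by +4.5 kcal/mol for the 4-(trifluoromethyl)phenyl member between B3LYP-D3(BJ)/def2-SVP and B3LYP-D3(BJ)/def2-TZVP; the gap, the 4-(trifluoromethyl)phenyl member's barrier less the trimethylsilyl member's, goes from -4.0 kcal/mol to -4.8 kcal/mol: a move of 0.8 kcal/mol.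

Taking the counted pairs of the class together, 490 pairs of 505 reactions, the median size of a barrier's move is 4.1 kcal/mol, that of a gap's move 0.5 kcal/mol; 1.0 kcal/mol or less is the move of eight gaps in ten; 278 of the pairs have a gap that is called at B3LYP-D3(BJ)/def2-SVP: at B3LYP-D3(BJ)/def2-TZVP the order is kept in 234 of these, turned round in none and too close to call in 44; this pair is among those counted.

Where a further pair of the class comes in, the gap at B3LYP-D3(BJ)/def2-SVP carries over to B3LYP-D3(BJ)/def2-TZVP as it is, within 1.0 kcal/mol in eight cases of ten; a single barrier is another matter: its median move, 4.1 kcal/mol, is at least twice the gap's, 0.5 kcal/mol; the 1.0 kcal/mol comes from the spread of the gaps' moves and says nothing of the error of either level.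

The gap of this pair moves by 0.8 kcal/mol, which lies within the 1.0 kcal/mol that covers eight cases of ten; the pair's order holds: the 4-(trifluoromethyl)phenyl member has the lower barrier at B3LYP-D3(BJ)/def2-SVP and at B3LYP-D3(BJ)/def2-TZVP.

How often such an estimate holds was counted on some computed cases of the class; for further cases it may hold less often.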